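I start with the drawing: `CC(=O)[C:4]#[N+:6][N-:9]C.[CH2:7]=[CH2:3]>>CC(=O)[C:4]1=[N:6][N:9](C)[CH2:3][CH2:7]1`. C4 carries an acetyl group. N9 carries a methyl group. N6 stands between C4 and N9, with the formal plus charge on N6 and the formal minus charge on N9. On the other side, C3 and C7 are the two methylene ends of ethene, with only hydrogens on them.

Now the bonds. Two bonds form: C4-C7 and N9-C3. C7-C3 drops to a single bond. C4-N6 is drawn triple on the left and double on the right. A five-membered ring closes in the product, made of C4, N6, N9, C3 and C7. C4 keeps its acetyl group and N9 keeps its methyl group. I commit to that reading.

As drawn, from left to right, this step is a 1,3-dipolar cycloaddition of a nitrile imine to an alkene.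

Next, the structures behind the energies. The saddle point and the minima on both sides were optimised at B3LYP-D3(BJ)/def2-SVP, and every other level I use is a single point on those geometries. At the saddle point the reacting atoms form a ring of five atoms. Three questions stay open. How high is the barrier? How far does the number move with the starting point? What do the other levels give on these structures?

I need an energy now. Here the level is B3LYP-D3(BJ)/def2-SVP in the gas phase, energies are told in electronic energy and a barrier is measured from the separated molecules, save where something else is named. From the two separate partners, the calculation finds a barrier of 1.1 kcal/mol at B3LYP-D3(BJ)/def2-SVP in the gas phase, in electronic energy, above the separated molecules. Next I start from the complex of the two partners. There the climb comes out as a barrier of 6.0 kcal/mol at B3LYP-D3(BJ)/def2-SVP in the gas phase, in electronic energy, above the complex of the two partners. Counted from the complex of the two partners the barrier in electronic energy at B3LYP-D3(BJ)/def2-SVP in the gas phase is 4.9 kcal/mol higher than counted from the separated molecules. Keep basis-set superposition in mind: with a double-zeta basis, partners that sit close use each other's basis functions, so the complex and the saddle point both come out a few kcal/mol too low relative to the separated molecules.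

Now the other levels, on the same geometries. I take one basis set step first, then a second functional with that basis set. The first of these gives a barrier of 3.6 kcal/mol at B3LYP-D3(BJ)/def2-TZVP//B3LYP-D3(BJ)/def2-SVP in the gas phase, in electronic energy, above the separated molecules. The second gives a barrier of 2.9 kcal/mol at PBE0-D3(BJ)/def2-TZVP//B3LYP-D3(BJ)/def2-SVP in the gas phase, in electronic energy, above the separated molecules.

What about the product side? I go through the same three levels for the whole step. I begin with a reaction energy of -70.6 kcal/mol at B3LYP-D3(BJ)/def2-SVP in the gas phase, in electronic energy, between the separate, relaxed molecules of the two sides. Next comes a reaction energy of -63.2 kcal/mol at B3LYP-D3(BJ)/def2-TZVP//B3LYP-D3(BJ)/def2-SVP in the gas phase, in electronic energy, between the separate, relaxed molecules of the two sides. Then I arrive at a reaction energy of -74.2 kcal/mol at PBE0-D3(BJ)/def2-TZVP//B3LYP-D3(BJ)/def2-SVP in the gas phase, in electronic energy, between the separate, relaxed molecules of the two sides.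

Back to the barrier. How far does each single point stand from the geometry's own level? I keep the same order. Going from B3LYP-D3(BJ)/def2-SVP to B3LYP-D3(BJ)/def2-TZVP//B3LYP-D3(BJ)/def2-SVP, in electronic energy in the gas phase, raises the barrier, counted from the separated molecules, by 2.5 kcal/mol. Then, going from B3LYP-D3(BJ)/def2-SVP to PBE0-D3(BJ)/def2-TZVP//B3LYP-D3(BJ)/def2-SVP, in electronic energy in the gas phase, raises the barrier, counted from the separated molecules, by 1.8 kcal/mol.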